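Which bonds have to be made and broken in `N#[C:7][CH2:8][CH2:9][O:4]O>>[CH2:8]=[CH2:9].N#[C:7][O:4]O`, how large is the barrier at two kinds of calculation, and what do I allow for on a next step of its kind?

A class here gathers steps in which the same bonds change; in this step a carbon-oxygen bond forms, a carbon-carbon bond breaks, a carbon-oxygen bond breaks and a carbon-carbon single bond becomes a double bond; its fellow members are steps that start from one molecule, from two public data sets, recomputed here. The class takes in which changing bonds share an atom and leaves out all else in a structure; in size the members go up to 10 non-hydrogen atoms.

O4-C7 is the one bond to be made, C8-C7 and C9-O4 are the two to be broken, and C9-C8 rises to a double bond. Take the reactant, `N#[C:7][CH2:8][CH2:9][O:4]O`, an open chain with a cyano group at one end and a hydroperoxide group at the other. Two methylene carbons, C8 and C9, stand between them. C7 is the cyano carbon: it holds a triple bond to nitrogen and a single bond to C8. C8 and C9 each carry two hydrogens, and C9 is bonded to O4. O4 is the inner oxygen of the hydroperoxide group, bonded to C9 and to the outer oxygen, which bears the hydrogen. One molecule gives two. At the saddle point, O4, C7, C8 and C9 make a ring of four atoms. The products are ethene, `[CH2:8]=[CH2:9]`, with its new C9-C8 double bond and two hydrogens on each carbon, and `N#[C:7][O:4]O`, where the new O4-C7 bond puts the cyano group on the hydroperoxide oxygen.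

Counted from the minimum at the reactant end of the path: electronic energies, gas phase, geometries from B3LYP-D3(BJ)/def2-SVP throughout. This step's barrier is 75.8 kcal/mol at B3LYP-D3(BJ)/def2-SVP and 84.2 kcal/mol at ωB97M-V/def2-TZVP: it moves by +8.4 kcal/mol. In its class, 343 steps computed alike, the same change comes to +3.6 kcal/mol in the median and to between +0.9 kcal/mol and +6.6 kcal/mol in eight of ten: this step lies over the upper end of that span. For a next step computed alike expect the barrier at ωB97M-V/def2-TZVP within 3.0 kcal/mol of its barrier at B3LYP-D3(BJ)/def2-SVP plus the class's median: the sum lay that near in eight of ten or more of the steps counted. Taken as it is, this step's barrier at B3LYP-D3(BJ)/def2-SVP misses the one at ωB97M-V/def2-TZVP by 8.4 kcal/mol; the class's median added gives a sum of 79.4 kcal/mol, 4.8 kcal/mol away: outside the allowance. This step is one of the 343 steps counted.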